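Notes on `C1C[N+:5]([O-:3])=[CH:6]C1.C/[N:2]=[CH:4]/CC(F)(F)F>>C[N:2]1[C@@H:6]2CCC[N:5]2[O:3][C@H:4]1CC(F)(F)F`: C6-N2 and O3-C4 have to form, C6-N5 drops to a single bond, and N2-C4 drops to a single bond.

As drawn, from left to right, this step is a 1,3-dipolar cycloaddition of a nitrone to an imine.

Partner A is `[O-:3][N+:5]1=[CH:6]CCC1`, which bears O3, N5 and C6, and partner B is `C/[N:2]=[CH:4]/CC(F)(F)F`, which bears N2 and C4. Partner A is a five-membered ring with a formal positive charge on N5 and a formal negative charge on O3. C6 is the ring carbon double-bonded to N5, and it carries one hydrogen. In partner B, N2 carries a methyl group and C4 carries a methylene group bonded to the trifluoromethyl group. The product is bicyclic, with two five-membered rings.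

Open points for me: how do the bonds change along the path, how far have the new bonds come at the saddle point, which partner gives electrons, and what does the bending cost each partner?

For this step, along the path the bonds change in one stage. The transition state is endo, with the reacting atoms in a ring of five. The optimised saddle point has a single imaginary frequency of 435i cm-1 and lengths of 1.96 Å for C6-N2 and 2.01 Å for O3-C4 at the transition state. The product end has C6-N2 at 1.48 Å at the product end of the path and O3-C4 at 1.44 Å.

Charges are IAO charges and bond orders are Wiberg bond orders in the IAO basis, at B3LYP-D3(BJ)/def2-SVP. How far have the new bonds come? The two forming bonds have made 44% of their change in bond order on average at the transition state, and the saddle point is central. The three bonds already present carry a C6-N5 bond order of 1.30 at the transition state, an N2-C4 bond order of 1.49 and an O3-N5 bond order of 1.15.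

Which partner gives electrons? Across the two pairs of frontier orbitals, the gap from the HOMO of partner B to the LUMO of partner A at B3LYP-D3(BJ)/def2-SVP, 6.8 eV, is larger than the gap from the HOMO of partner A to the LUMO of partner B at B3LYP-D3(BJ)/def2-SVP, 5.2 eV. For the atomic charges, partner A starts with a charge of -0.09 e on C6 at the reactant end of the path and reaches a charge of 0.04 e on C6 at the transition state. Partner B starts with a charge of -0.28 e on N2 at the reactant end of the path and reaches a charge of -0.29 e on N2 at the transition state.

Now the energies. Unless something else is named, an energy here is an enthalpy at ωB97X-D/def2-TZVP on geometries from B3LYP-D3(BJ)/def2-SVP in the gas phase and a barrier is counted from the complex of the two partners.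

What does the bending cost each partner? The electronic distortion energy of partner A at B3LYP-D3(BJ)/def2-SVP in the gas phase, 19.4 kcal/mol, is larger than that of partner B, 8.9 kcal/mol. In the full balance, the 19.4 kcal/mol of electronic energy to distort partner A, the 8.9 kcal/mol of electronic energy to distort partner B and the electronic interaction energy of -23.2 kcal/mol between them add up to the barrier of 5.1 kcal/mol in electronic energy above the separated molecules at B3LYP-D3(BJ)/def2-SVP in the gas phase.

How high is the step? The calculation gives an 18.5 kcal/mol barrier at ωB97X-D/def2-TZVP//B3LYP-D3(BJ)/def2-SVP in the gas phase, in enthalpy, above the complex of the two partners.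

Where does it end? The step finishes with a -9.9 kcal/mol reaction energy at ωB97X-D/def2-TZVP//B3LYP-D3(BJ)/def2-SVP in the gas phase, in enthalpy, between the minima at the two ends of the path.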